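A methoxy group, a methyl group and a ring ester group sit on or next to the reacting atoms of this step: `CO[C:6]1=[CH:4][C@@H:2](C)[C:9](=O)[O:8][CH2:1]1>>CO[C:6](/[CH:4]=[CH:2]/C)=[CH2:1].O=[C:9]=[O:8]`. As drawn, from left to right, this step is a retro-hetero-Diels-Alder loss of carbon dioxide from a 3,6-dihydro-2-pyranone to a diene.

The left side is a single molecule with one six-membered ring, and the ring holds one oxygen. C2 bears the methyl group and one hydrogen, and it is the stereocentre drawn in the ring. C2 is bonded to C9, the carbonyl carbon of the ester group, and C9 is bonded to the ring oxygen O8. C1 is a methylene carbon lying between O8 and C6. C6 bears the methoxy group and is doubly bonded to C4, which bears one hydrogen.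

The right side has two molecules. One is an open-chain diene, with C1 as its methylene end and the methyl group on C2, and its C2-C4 double bond is drawn trans. The other is carbon dioxide, made up of C9, O8 and the former carbonyl oxygen.

Two bonds break, C2-C9 and C1-O8, and no bond appears between atoms that were apart. C2-C4, C6-C1 and O8-C9 each rise to a double bond, and C4-C6 drops to a single bond.

One set of geometries, optimised at B3LYP-D3(BJ)/def2-SVP, serves both levels; a reaction energy is the difference between the separate, relaxed molecules of the two sides; electronic energies in the gas phase are used throughout. At B3LYP-D3(BJ)/def2-SVP this step's reaction energy is -1.4 kcal/mol; at B3LYP-D3(BJ)/def2-TZVP it is -7.6 kcal/mol, a shift of -6.2 kcal/mol. Over 492 counted steps of this class, the same change of level shifts the reaction energy by -6.4 kcal/mol in the median, by -7.1 kcal/mol to -5.9 kcal/mol in eight of ten; this step is among those counted and lies inside that span. With a further step of this class in hand, its reaction energy at B3LYP-D3(BJ)/def2-SVP less 6.4 kcal/mol stands for the one at B3LYP-D3(BJ)/def2-TZVP; 0.7 kcal/mol is the margin, as far as that span reaches from the median; it is the shift's spread that the margin measures: how near either level comes to the true value is another matter. For this step the rule yields -1.4 kcal/mol less 6.4 kcal/mol, that is -7.8 kcal/mol; at B3LYP-D3(BJ)/def2-TZVP the calculation gives -7.6 kcal/mol, a gap of 0.2 kcal/mol, inside the margin.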